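A: Start with the groups next to the metal in this step. `[Rh+2:2]<-1<-2<-3<-4(<-[n:4]5c(c(NS(=O)(c6ccc(C)cc6)=O)ccc5)-c5ccc(C#N)c([cH:3]5)F)([O:5]C(C(C)(C)C)=[O:6])<-[c]5(C)[c-]4(C)[c]1(C)[c]2(C)[c]53C>>[Rh+2:2]<-1<-2<-3<-4<-5([c:3]6c(-c7[n:4]5cccc7NS(=O)(c5ccc(C)cc5)=O)ccc(c6F)C#N)(<-[c]5(C)[c]1([c]4([c-]2([c]53C)C)C)C)<-[O:5]=C(C(C)(C)C)[OH:6]`

B: The ligands on Rh2 at the start include pentamethylcyclopentadienyl and pivalate, and the pyridine nitrogen N4 holds Rh2 as well. Pivalate sits on Rh2 through O5. At the start C3 is within reach of Rh2, a contact that is not drawn. The aryl ring holding C3 is joined to the pyridine at the carbon next to N4, and it carries a fluorine beside C3 and a nitrile further round. The pyridine carries a sulfonamide on the carbon next to that junction.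

A: What kind of step is this?

B: The drawing shows a metalation of an aromatic carbon by rhodium, with the proton passed to a bound carboxylate.

A: Which bonds change?

B: By the drawing, Rh2-C3 and H3-O6 form, and C3-H3 breaks. A neural network potential named OrbMol v2 yielded energies and structures.

A: The forecaster saw the structures, the kind of step and a remark on the starting form, and no number. It judged the start well organised, with N4 on the metal, pivalate held through O5 and C3 leaning on rhodium, so that only the proton shift remained to be paid for and the barrier had to be low. It reasoned that the electron-rich methyl-bearing ring made the metal less electrophilic, while the cationic charge in the gas phase kept it hungry for the arene and the fairly basic pivalate placed O6 well to reach H3. It took C3-H3 to be acidic, with C3 between the ring junction and the fluorine and the nitrile draining the ring, and it looked for an early saddle point led by the proton transfer, with a moderately stretched bond. It added a little to the barrier for the sulfonamide, which twisted the biaryl and strained the forming metallacycle. It also expected the fluorine to strengthen the new bond to rhodium considerably, and with the departing acid still held through its carbonyl oxygen it settled on a modestly downhill step with a nearly formed metal-carbon bond.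

B: Now the calculation. OrbMol v2 aims to copy ωB97M-V/def2-TZVPD, and a small network taught at this level on like steps corrected the electronic energies. The complex is a cation with one charge, treated without a counterion. The scale is gas-phase electronic energy, from the starting form. This step has a 5.4 kcal/mol barrier. A single starting conformer stands behind the barrier.

A: And the forecast of that barrier?

B: On the barrier the forecaster offered 9.0 kcal/mol, which is 3.6 kcal/mol too high. The barrier is counted from the form with one free carboxylate arm, not from the chelate. Electronic energies include no zero-point energy, while a hydrogen moves in this step.

A: Where does the step end?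

B: The end lies 11.7 kcal/mol below the start. The guess of -5.0 kcal/mol for the end minus the start was 6.7 kcal/mol too high.

A: What do the bonds in play do along the way?

B: Rh2-C3 is 2.58 Å before the step, 2.24 Å in the transition structure and 2.03 Å after the step. On Rh2-C3 in the transition state the forecaster gave 2.20 Å, which is 0.04 Å too short. C3-H3 is 1.10 Å before the step and 1.32 Å at the transition state. On C3-H3 in the transition structure the forecaster gave 1.35 Å, which is 0.03 Å too long. H3-O6 goes from 1.31 Å at the saddle to 0.98 Å after the step.

A: And the atoms that stay on the metal?

B: At the transition state Rh2-N4 measures 2.10 Å; it is 2.11 Å before the step and 2.11 Å after the step. Rh2-O5 passes from 2.05 Å before the step to 2.09 Å at the saddle point and to 2.16 Å after the step.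

A: Which angles describe the saddle point?

B: The angle C3-H3-O6 measures 169° at the saddle point. The angle O5-Rh2-C3 measures 99° in the transition state. At the saddle point the angle N4-Rh2-C3 is 76°, after the step 77°.

A: And the rest of the cycle?

B: Just this one step of the cycle was calculated.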